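Bonds to make and break, by label, in `C[C:1]#[N+:9][O-:5].c1cncc([CH:7]=[CH2:3])c1>>C[C:1]1=[N:9][O:5][CH2:3][C@H:7]1c1cccnc1`: C1-C7 and O5-C3 are new, and no bond is lost outright. As drawn, from left to right, this step is a 1,3-dipolar cycloaddition of a nitrile oxide to an alkene. The molecule on the left, `C[C:1]#[N+:9][O-:5]`, is the nitrile oxide: C1 carries a methyl group and is triple-bonded to N9, which bears a formal positive charge, while O5 bears a formal negative charge. Its partner, `[CH2:3]=[CH:7]c1cccnc1`, is a pyridine with a vinyl group on a ring carbon one position removed from the carbon beside the ring nitrogen. C7 is the vinyl carbon attached to the pyridine ring, and C3 is the methylene end of the vinyl group. On the right stands one molecule, `C[C:1]1=[N:9][O:5][CH2:3][C@H:7]1c1cccnc1`, with a new five-membered ring made of O5, N9, C1, C7 and C3. C1-C7 joins the nitrile oxide carbon to the vinyl carbon bearing the pyridine ring, and O5-C3 joins the oxygen to the methylene end. C1-N9 drops to a double bond, and C7-C3 drops to a single bond. Both formal charges are gone, and the product is drawn neutral. C7 is a new stereocentre, drawn as one configuration. Geometries, harmonic frequencies and energies are all computed at B3LYP-D3(BJ)/def2-SVP in the gas phase; throughout this class two molecules become one; both reaction energies are differences between the separate, relaxed molecules of the two sides, product side less reactant side; free energies are for ideal gases at 298.15 K, each species at 1 atm. The electronic reaction energy of this step, -39.9 kcal/mol, becomes -23.0 kcal/mol in free energy: the correction amounts to +16.9 kcal/mol. The entropy term alone comes to +14.0 kcal/mol: the product is one molecule where two moved and turned freely, and that motion is now vibration; the rest of the correction, +2.9 kcal/mol, is zero-point energy and thermal enthalpy. Over 22,021 computed steps of every class in which two molecules become one (up to 28 non-hydrogen atoms), around a median of +18.1 kcal/mol, four in five of the corrections lie from +16.1 kcal/mol to +19.7 kcal/mol; without a class to go by, the estimate is the electronic reaction energy plus 18.1 kcal/mol, give or take 2.0 kcal/mol. The margin is too narrow for some kinds of joining, though, whose correction is only about 15 kcal/mol. Counting this class alone, 1,539 steps give a median correction of +17.3 kcal/mol, four in five between +15.4 kcal/mol and +18.5 kcal/mol; this step lies inside that range. The finer rule puts the reaction energy in free energy of a further step of the class at its electronic reaction energy plus 17.3 kcal/mol, margin 1.9 kcal/mol, as far as that range reaches from the median; the two margins come from how far the corrections scatter; the error of the level itself is in neither. On this step, by the count of molecules alone, -39.9 kcal/mol plus 18.1 kcal/mol gives -21.8 kcal/mol, 1.2 kcal/mol from the computed -23.0 kcal/mol: inside the count's margin of 2.0 kcal/mol. The class's rule, worked likewise: -39.9 kcal/mol plus 17.3 kcal/mol gives -22.6 kcal/mol, 0.4 kcal/mol from the computed -23.0 kcal/mol, inside the class's margin of 1.9 kcal/mol; here the class's rule comes nearer. This step's electronic reaction energy is better taken from ωB97M-V/def2-TZVP, which on the same geometries gives -47.1 kcal/mol.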